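`CC(=O)[N-:8]/[N+:9](C)=[N:5]/C.c1cc([C:6]#[CH:2])co1>>CC(=O)[N:8]1[N:9](C)[N:5](C)[CH:2]=[C:6]1c1ccoc1`

`CC(=O)[N-:8]/[N+:9](C)=[N:5]/C.c1ccc([C:6]#[CH:2])nc1>>CC(=O)[N:8]1[N:9](C)[N:5](C)[CH:2]=[C:6]1c1ccccn1`

Taken from left to right as drawn, the one reaction is a 1,3-dipolar cycloaddition of an azimine to an alkyne and so is the other.

The single change between the two reactions is the ring on C6: a 3-furyl group in the 3-furyl member, a 2-pyridyl group in the 2-pyridyl member. On the left-hand side of each reaction stand two separate molecules. One is the azimine, an open chain of three nitrogens in which N8 carries an acetyl group and a formal negative charge, N9 a methyl group and a formal positive charge, and N5 a methyl group; N5 and N9 are joined by a double bond. The other is a terminal alkyne with a triple bond C2-C6, in which C2 bears a hydrogen and C6 bears the ring. On the right-hand side stands one neutral molecule with a five-membered ring of N8, N9, N5, C2 and C6. Two bonds are new on that side: N5-C2 and N8-C6. No link between two atoms is gone in either member. N5-N9 drops to a single bond, and C2-C6 is a double bond on the right-hand side. The changed group sits directly on C6, an atom whose bonds change: on an alkyne carbon at the left, on a ring carbon at the right. In the 2-pyridyl group the ring nitrogen stands next to the carbon joined to C6; in the 3-furyl group one ring carbon lies between the carbon joined to C6 and the ring oxygen.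

Neither the kind of energy nor the level changes: each number is an electronic reaction energy at B3LYP-D3(BJ)/def2-SVP; structures are not part of the comparison: reactants and products are the gas-phase ones in both media; lower means more negative or less positive, and a lower member is named only where the two differ by more than 1.0 kcal/mol; either member's reaction energy is a difference between the separate, relaxed molecules of the two sides: right-hand side less left-hand side. The 3-furyl member's reaction energy in the gas phase amounts to -65.9 kcal/mol, the 2-pyridyl member's to -69.8 kcal/mol; the difference comes to 3.9 kcal/mol, and the lower value belongs to the 2-pyridyl member. The reaction energies in a conductor-like polarizable continuum model of acetonitrile are -58.5 kcal/mol (the 3-furyl member) and -61.8 kcal/mol (the 2-pyridyl member): the 2-pyridyl member is lower in reaction energy by 3.3 kcal/mol. Subtracting the 3-furyl member's reaction energy from the 2-pyridyl member's gives the energy of a formal exchange: the 2-pyridyl member's reaction forwards, the 3-furyl member's backwards. The shifts from the gas phase to the conductor-like model of acetonitrile are +7.4 kcal/mol (the 3-furyl member) and +8.0 kcal/mol (the 2-pyridyl member); the difference between the two changes by 0.6 kcal/mol, from -3.9 kcal/mol to -3.3 kcal/mol. From 377 reactions of this class 570 pairs were formed and counted: a pair's difference changes by a median of 1.4 kcal/mol, against 6.7 kcal/mol for a reaction energy alone, both as sizes; in eight pairs out of ten the change is 3.1 kcal/mol or less; of 447 pairs with a lower member in the gas phase, that member is still the lower in the conductor-like model of acetonitrile in 399, the other one in 4, and the call is too close in 44; that count includes this pair. If the pair is a new one of this class, carry the difference in the gas phase over unchanged; eight times out of ten the difference in the conductor-like model of acetonitrile lies within 3.1 kcal/mol of that; of the 447 ranked pairs the ranking survives in 399; the 1.4 kcal/mol of a difference compares with 6.7 kcal/mol for a reaction energy on its own: at least double; the 3.1 kcal/mol reflects how the differences scatter, not how accurate the continuum model is. Held against that rule, this pair's difference changes by 0.6 kcal/mol, within the rule's 3.1 kcal/mol; the ranking is the same both times: the 2-pyridyl member lies lower in the gas phase and in the conductor-like model of acetonitrile.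

How often such an estimate holds was counted on some computed cases of the class; for further cases it may hold less often.

The gas-phase reaction energies are better taken from ωB97M-V/def2-TZVP, which on the same geometries gives -63.6 kcal/mol for the 3-furyl member and -67.2 kcal/mol for the 2-pyridyl member.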